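`COC(=O)C[N+:5]([B-:1](F)(F)[CH2:3][CH:9]=[CH2:2])=[CH2:7]>>COC(=O)C[N:5]([B:1](F)F)[CH2:7][CH2:2][CH:9]=[CH2:3]`

`N#CC[N+:5]([B-:1](F)(F)[CH2:3][CH:9]=[CH2:2])=[CH2:7]>>N#CC[N:5]([B:1](F)F)[CH2:7][CH2:2][CH:9]=[CH2:3]`

The two reactions drawn here belong to one class: read from left to right, each is a transfer of the allyl group from boron to the imine carbon within the adduct of an allylborane with an imine, over a ring of six, giving an aminoborane.

The single change between the two structures is the group on N5: (methoxycarbonyl)methyl in the (methoxycarbonyl)methyl member, cyanomethyl in the cyanomethyl member. Everything else in the drawings is common to both. Each reactant carries a formal positive charge on the imine nitrogen N5 and a formal negative charge on boron B1, and these two atoms are directly bonded. N5 is doubly bonded to the methylene carbon C7. B1 bears two fluorines and an allyl group attached through C3, whose chain runs on to C9 and the terminal carbon C2, with the double bond between C9 and C2. Six atoms make up the reacting ring: B1, C3, C9, C2, C7 and N5. C2-C7 forms and C3-B1 breaks. C9-C3 rises to a double bond, while C2-C9 and N5-C7 each drop to a single bond. The varied group is bonded through its methylene carbon to N5, which stands next to C7, where the new bond forms, and next to B1, where the old one breaks. Its ester or cyano function lies outside the ring. Each product is a neutral aminoborane: N5 bears B1 with its two fluorines, the varied group, and a chain of four carbons, C7, C2, C9 and C3, that ends in a terminal alkene.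

The geometries come from B3LYP-D3(BJ)/def2-SVP for both kinds of energy, the harmonic frequencies from the same level; gaps of 1.0 kcal/mol or less are left uncalled; the level B3LYP-D3(BJ)/def2-SVP and the gas phase apply to every barrier here; a barrier means, for both members, the height above the reactant at its lowest located minimum; a free energy here means 298.15 K and an ideal gas at 1 atm for every molecule. In electronic energy one finds a barrier of 4.4 kcal/mol for the (methoxycarbonyl)methyl member and of 3.3 kcal/mol for the cyanomethyl member, a gap of 1.1 kcal/mol with the cyanomethyl member as the lower. In free energy the calculation gives 6.0 kcal/mol for the (methoxycarbonyl)methyl member and 5.3 kcal/mol for the cyanomethyl member, a gap of 0.7 kcal/mol: too close to call. The barriers move by +1.6 kcal/mol for the (methoxycarbonyl)methyl member and by +2.0 kcal/mol for the cyanomethyl member between electronic energy and free energy; the gap between the two, counted as the cyanomethyl member's barrier less the (methoxycarbonyl)methyl member's, changes from -1.1 kcal/mol to -0.7 kcal/mol, by 0.4 kcal/mol. Among 182 counted pairs that 134 reactions of the class form, barriers move by 1.6 kcal/mol in the median, gaps by 0.3 kcal/mol, each taken without its sign; in eight of ten pairs the gap moves by 0.6 kcal/mol at most; of the 117 pairs with a called gap in electronic energy the order is the same in free energy for 106, the other way round for none and too close to call for 11; this pair is among those counted. As for a further pair of this class, carry the gap over from electronic energy to free energy unchanged and allow 0.6 kcal/mol, which covers eight cases of ten; against a gap's 0.3 kcal/mol, a barrier's own median move is 1.6 kcal/mol: twice as much or more; none of these numbers says how accurate the harmonic treatment is. With 0.4 kcal/mol, the move of this pair's gap lies within the allowance of 0.6 kcal/mol; the cyanomethyl member has the lower barrier in electronic energy; in free energy the two are too close to call.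

How often such an estimate holds was counted on some computed cases of the class; for further cases it may hold less often.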